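`Fc1cccc([C:3]#[N+:1][CH-:4][C:8](C(F)(F)F)=[CH2:6])c1`

I begin with the substituents. C3 carries a fluorophenyl ring, with the fluorine meta to C3. C3 is joined to N1, which holds the formal positive charge. C4 sits on the far side of N1, with one hydrogen and the formal negative charge. C8 carries the trifluoromethyl group, and C6 is a methylene end.

Now I write the step down: `Fc1cccc([C:3]#[N+:1][CH-:4][C:8](C(F)(F)F)=[CH2:6])c1>>Fc1cccc([C:3]2=[N:1][CH:4]=[C:8](C(F)(F)F)[CH2:6]2)c1`.

As drawn, from left to right, this step is a 1,5-electrocyclisation of a C-vinyl nitrile ylide.

I list the drawn changes. C3-C6 forms. The product holds a five-membered ring. C3-N1 is drawn triple on the left and double on the right. C4-C8 rises to a double bond. C8-C6 drops to a single bond. C4-N1 is drawn single on both sides, so I leave it open for now.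

I have four questions. How close are the two ends of the new bond at the saddle point? How far has each bond moved there? Does charge shift at those two ends? How high is the climb?

I take distance next. The optimised saddle point has C3-C6 at 2.45 Å at the transition state, against C3-C6 at 1.51 Å at the product end of the path.

Now I need the electronic picture. Charges are IAO charges and bond orders are Wiberg bond orders in the IAO basis, at B3LYP-D3(BJ)/def2-SVP. The new bond shows a C3-C6 bond order of 0.32 at the transition state, and C3-C6 has covered 25% of the way to its product bond order. On the old multiple bonds I find a C3-N1 bond order of 1.88 and a C8-C6 bond order of 1.54. Along the chain through C4 there is a C4-C8 bond order of 1.31 and a C4-N1 bond order of 1.40.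

I check the charges at both ends of the new bond, each beside its start. For C3 the calculation has -0.03 e on C3 at the reactant end of the path and 0.05 e on C3 at the transition state. For C6 it has -0.29 e on C6 at the reactant end of the path and -0.32 e on C6 at the transition state.

I can place the saddle point now. This is an early transition state, and along the path the bonds change in one stage.

That leaves the energies. Unless something else is named, barriers are counted from the reactant at its lowest located minimum and given in electronic energy, in the gas phase, at ωB97M-V/def2-TZVP//B3LYP-D3(BJ)/def2-SVP. The climb comes out as a 9.3 kcal/mol barrier at ωB97M-V/def2-TZVP//B3LYP-D3(BJ)/def2-SVP in the gas phase, in electronic energy, above the reactant at its lowest located minimum. Where does the step end? I close the account with a -52.9 kcal/mol reaction energy at ωB97M-V/def2-TZVP//B3LYP-D3(BJ)/def2-SVP in the gas phase, in electronic energy, between the reactant and the product, each at its lowest located minimum.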